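Which bonds have to be made and broken in `COC(=O)c1ccc([C:9](=[CH2:7])[CH2:6][S@@:2](C)=[O:3])cc1>>COC(=O)c1ccc([C:9]([CH2:7][O:3][S:2]C)=[CH2:6])cc1`?

C7-O3 has to be made and C6-S2 has to be broken. The step drawn here, read from left to right, is a [2,3]-sigmatropic rearrangement of an allylic sulfoxide or selenoxide (the Mislow-Evans type).

Let us start with the reactant. It is a sulfoxide, and S2 carries three groups: the oxygen O3, a methyl group and the methylene carbon C6. As drawn, S2 is a stereocentre with a defined configuration. C6 bears two hydrogens and stands between S2 and C9, so the sulfur sits on the allylic position. C9 is an alkene carbon, joined by its double bond to the terminal methylene carbon C7. C9 also bears a benzene ring, and on the opposite carbon of that six-membered ring stands a methyl ester group.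

O3 and C7 are the two ends of a chain that runs through S2, C6 and C9, and in the reactant they are unbonded. At the saddle point, these five reacting atoms form a ring. The drawing also asks for changes along the chain: C7-C9 drops to a single bond, C9-C6 rises to a double bond, and S2-O3 drops to a single bond.

The product is an allylic sulfenate ester. O3 now bridges S2 and C7, S2 bears just O3 and the methyl group and is no longer a stereocentre, and C6 is the new terminal methylene carbon on C9.

On geometries from B3LYP-D3(BJ)/def2-SVP throughout: electronic energies in the gas phase, with barriers from the reactant at its lowest located minimum. From B3LYP-D3(BJ)/def2-SVP to B3LYP-D3(BJ)/def2-TZVP this step's barrier goes from 13.3 kcal/mol to 19.9 kcal/mol: by +6.6 kcal/mol. Of its class 115 steps are computed alike: for them that move has a median of +5.9 kcal/mol, and eight of ten lie between +2.4 kcal/mol and +7.3 kcal/mol: this step lies inside that span. What to allow for on a next step of this class computed alike: 3.5 kcal/mol around the barrier at B3LYP-D3(BJ)/def2-SVP with the class's median added, as in eight of ten or more of these steps. Taken as it is, this step's barrier at B3LYP-D3(BJ)/def2-SVP misses the one at B3LYP-D3(BJ)/def2-TZVP by 6.6 kcal/mol; once the median is added the distance is 0.7 kcal/mol (the sum: 19.2 kcal/mol): within the allowance. None of the 115 steps counted is this step.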